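`C[Si:3]Br.C[SiH3:2]`

I start with what is drawn. Si3 carries a methyl group and a bromine, and nothing else. Si2 carries a methyl group and three hydrogens. One of those hydrogens is H2. The whole reaction, with labels on the reacting atoms, is `C[Si:3]Br.C[SiH3:2]>>C[Si@@H:3](Br)[SiH2:2]C`. The step drawn here, read from left to right, is an insertion of a silylene into the Si-H bond of a hydrosilane. The silylene in this step bears a hetero atom on its silicon.

Now I list the bonds. Si3-Si2 forms. Si3-H2 forms. Si2-H2 breaks. So two bonds form and one breaks. Si2 keeps its methyl group and two hydrogens. Si3 ends up with four neighbours: the methyl group, the bromine, Si2 and the former H2. I commit to that list.

Next comes what one would expect from these structures alone. The forecaster pictured the empty orbital on Si3 taking up density from the Si2-H2 bond. It reasoned that the light hydrogen would lean toward Si3 and that Si3-H2 would develop before Si3-Si2. It thought the lone pair on Si3 would swing toward Si2 only once H2 had largely moved across. It expected one transition state on a path of two stages. The first stage would be the hydrogen transfer and the second would be the closing of Si3-Si2. The forecaster reasoned that the bromine would weaken Si3 as an acceptor and raise the barrier. The forecaster argued that two strong bonds replacing one would make the step very exothermic. It concluded that the transition state should lie early.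

I want numbers now, so I fix the terms. The level is B3LYP-D3(BJ)/def2-SVP in the gas phase and the energies are given in electronic energy, unless something else is named; a barrier is counted from the complex of the two partners. Bond orders are Wiberg bond orders in the IAO basis.

I keep my eye on three bonds: Si3-Si2, Si3-H2 and Si2-H2. At 1% of the stretch of the path in which the bonds change the electronic energy at B3LYP-D3(BJ)/def2-SVP in the gas phase is 4.1 kcal/mol above the complex of the two partners, with Si3-Si2 at 2.84 Å (bond order 0.21), Si3-H2 at 1.94 Å (0.25), Si2-H2 at 1.53 Å (0.71).

Do the bonds change together or one after the other? The blind forecast that Si3-H2 would change before Si3-Si2 along the path stays open: the calculation does not settle it. The forecast that the path would run in two stages does not hold: the path has a single stage.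

How high is the climb? The calculation gives a barrier of 8.3 kcal/mol in electronic energy above the complex of the two partners at ωB97M-V/def2-TZVP//B3LYP-D3(BJ)/def2-SVP in the gas phase. Beside that stands a barrier of 11.2 kcal/mol in electronic energy above the complex of the two partners at B3LYP-D3(BJ)/def2-SVP in the gas phase. The blind forecast of 6.0 kcal/mol for the barrier in electronic energy above the complex of the two partners at B3LYP-D3(BJ)/def2-SVP in the gas phase was 5.2 kcal/mol too low.

Where does the transition state lie? The transition state comes at 57% of the stretch of the path in which the bonds change. The blind forecast that the transition state would be early does not hold: judged by how far the bond changes have come at the transition state, 55% on average (under 40% early, over 60% late), the transition state is central; the per cent of the stretch says where it lies on the way, which is another measure.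

I go back to Si2-H2 and Si3-H2 at that point. At 57% of the stretch of the path in which the bonds change the electronic energy at B3LYP-D3(BJ)/def2-SVP in the gas phase is 11.2 kcal/mol above the complex of the two partners, with Si3-Si2 at 2.41 Å (bond order 0.63), Si3-H2 at 1.69 Å (0.59), Si2-H2 at 1.74 Å (0.36).

The point at 57% of that stretch is not the path's end: its energy stands 47.3 kcal/mol above the minimum at the product end of the path. The whole step carries a -36.1 kcal/mol reaction energy in electronic energy between the minima at the two ends of the path at B3LYP-D3(BJ)/def2-SVP in the gas phase.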